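Student: How high does the calculation put the barrier for opening this ring, and what does the transition state look like beside a forecast made from the structures alone?

Tutor: Let us begin where the forecaster began. To the forecaster this was a shift of a hydroxyl oxygen from one ring carbon to its neighbour, coupled to the opening of a five-membered ring that it mistook for a charged one; the ring is neutral, and its drawn formal charges cancel. The forecaster reasoned that such a shift should be demanding, because the oxygen would have to pass through a bridged arrangement of three atoms with two weak contacts to carbon. The forecaster also thought, mistakenly, that the starting ring should already be high in energy, which would take something off the cost of leaving it; the ring is in fact an imidazole, stabilised by aromaticity. From these two weights the forecaster guessed its barrier. For the geometry, the forecaster pictured the oxygen sitting almost evenly between the two carbons, so the old carbon-oxygen bond should be stretched. The forecaster reasoned that the carbon-nitrogen bond should be stretched further still, because that carbon would need room to accept the oxygen. With breaking partly done and the new bond partly made, the forecaster concluded that the transition state would be central.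

Now the structures themselves. The reactant is `O[c+:8]1[n-:7][c:1]([OH:3])[cH:4][nH:2]1` and the product is `O[C+:8]([N:7]=[C:1]=[CH:4][OH:3])[NH-:2]`. The hydroxyl oxygen O3 stands on C1, and C1 is joined to C4 in the ring. In this step C1-O3 breaks, O3-C4 forms, and C4-N2 breaks, which opens the ring. The product is an open chain in which C1 is doubly bonded to N7 and to C4, and C4 carries the hydroxyl group.

What does the geometry of the saddle point look like? The calculation gives a C1-O3 distance of 1.35 Å at the reactant end of the path and a C4-N2 distance of 1.41 Å. At the saddle point it gives 1.67 Å for O3-C4 and 1.57 Å for C1-O3 and 3.37 Å for C4-N2 at the transition state. Lengths tell only part of it, and bond orders tell the rest. A word on their meaning: the bond orders are of Wiberg's kind, in the IAO basis and the charges are IAO charges, at B3LYP-D3(BJ)/def2-SVP. By this measure the bond order of C1-O3 at the transition state, 0.66, is larger than that of C4-N2, 0.04. The progress of the ring bond is told plainly: C4-N2 has made 97% of its change in bond order at the transition state. For the oxygen's old bond, C1-O3 has made 41% of its change in bond order, and for its new bond, O3-C4 has made 62% of its change in bond order. As for the sequence, along the path C4-N2 changes before C1-O3, and along the path O3-C4 lags behind C4-N2. On the shape of the route, the path has a single stage. The nitrogen that is set free also shows the change, since the calculation gives a charge of -0.26 e on N2 at the reactant end of the path and a charge of -0.53 e on N2 at the transition state.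

Now we need energies, and a convention for them: the level is ωB97M-V/def2-TZVP//B3LYP-D3(BJ)/def2-SVP in the gas phase and the energies are given in electronic energy, unless something else is named; a barrier is counted from the minimum at the reactant end of the path. For the climb the calculation gives a barrier of 99.7 kcal/mol in electronic energy above the minimum at the reactant end of the path at ωB97M-V/def2-TZVP//B3LYP-D3(BJ)/def2-SVP in the gas phase. For the whole step it gives a reaction energy of 50.2 kcal/mol in electronic energy between the minima at the two ends of the path at ωB97M-V/def2-TZVP//B3LYP-D3(BJ)/def2-SVP in the gas phase.

That leaves the comparison, item by item. On the barrier: the blind forecast of 48.0 kcal/mol for the barrier in electronic energy above the minimum at the reactant end of the path at ωB97M-V/def2-TZVP//B3LYP-D3(BJ)/def2-SVP in the gas phase came out 51.7 kcal/mol too low. On the oxygen's old bond: the blind forecast of 1.85 Å for C1-O3 at the transition state came out 0.28 Å too long. On the ring bond: the forecast of 2.00 Å for C4-N2 came out 1.37 Å too short. On the place of the saddle point along the path: the blind forecast that the transition state would be central does not hold: this is a late transition state.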